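Pair to keep straight: `O=C[C:6](=[CH2:7])[CH2:5][S:3][C:1]#[N:4]>>O=C[C:6]([CH2:7][N:4]=[C:1]=[S:3])=[CH2:5]` and `COC(OC)[C:6](=[CH2:7])[CH2:5][S:3][C:1]#[N:4]>>COC(OC)[C:6]([CH2:7][N:4]=[C:1]=[S:3])=[CH2:5]`.

The pair shown is made of two reactions of a single class: from left to right as drawn, a [3,3]-sigmatropic rearrangement of an allylic cyanate or thiocyanate to an isocyanate or isothiocyanate each time.

Same in the formyl member and the dimethoxymethyl member: the bond changes, which I note once for both. Left-hand side of each: an allylic thiocyanate, with S3 bonded to the methylene carbon C5 and to C1, C1 triple-bonded to N4, C5 bonded to C6, and C6 double-bonded to the methylene end C7. Right-hand side of each: an allylic isothiocyanate. New on the right is N4-C7; S3-C5 is gone. C1-S3 rises to a double bond, and C5-C6 rises to a double bond. C6-C7 drops to a single bond. N4-C1 is triple on the left and double on the right. The one changed group is the substituent on C6: a formyl group in the formyl member, a dimethoxymethyl group in the dimethoxymethyl member. It stands directly on C6 on both sides, so it sits on an atom whose bonds change, and its attachment is two bonds from C5 and from C7.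

Two reaction energies within 1.0 kcal/mol of each other are too close to call; otherwise the more negative one is named as the lower; neither the level nor the medium changes: each number is a reaction energy at B3LYP-D3(BJ)/def2-SVP in the gas phase; the structures of reactants and products were optimised once, at B3LYP-D3(BJ)/def2-SVP, and their harmonic frequencies come from that level too; right-hand side less left-hand side, taken between the reactant and the product, each at its lowest located minimum: that is either member's reaction energy; in the free energies the temperature is 298.15 K and each molecule is an ideal gas at 1 atm.

In electronic energy the reaction energy of the formyl member is -10.1 kcal/mol and that of the dimethoxymethyl member -11.8 kcal/mol; the two differ by 1.7 kcal/mol, with the dimethoxymethyl member the lower.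

In free energy the formyl member shows a reaction energy of -9.8 kcal/mol, the dimethoxymethyl member one of -10.2 kcal/mol; with a difference of 0.4 kcal/mol no lower member is named.

The difference, the dimethoxymethyl member's reaction energy less the formyl member's, is what a formal exchange would cost or give: the dimethoxymethyl member's reaction forwards together with the formyl member's backwards.

On going from electronic energy to free energy the reaction energy of the formyl member shifts by +0.3 kcal/mol, the one of the dimethoxymethyl member by +1.6 kcal/mol; the difference between the two changes by 1.3 kcal/mol, from -1.7 kcal/mol to -0.4 kcal/mol.

Within the class (205 counted pairs from 147 reactions), the median shift of a reaction energy is 0.6 kcal/mol in size, the median change of a difference 0.7 kcal/mol; eight in ten differences change by 1.3 kcal/mol or less; a lower member can be named in electronic energy in 151 pairs: in free energy the same member is lower in 121, the other in none, and the call is too close in 30; this pair was itself counted.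

On a further pair from this class, no correction is applied: the difference in electronic energy is taken over in free energy, and eight times out of ten that misses by 1.3 kcal/mol or less; in 121 of the 151 ranked pairs the lower member stays the same; for a single reaction energy the median shift, 0.6 kcal/mol, is not above the 0.7 kcal/mol by which a difference changes; the accuracy of the harmonic treatment is not what these counts test.

The rule, applied to this pair, misses by 1.3 kcal/mol, within the 1.3 kcal/mol allowed; the ranking that can be given in electronic energy, with the dimethoxymethyl member lower, is too close to call in free energy.

How often such an estimate holds was counted on some computed cases of the class; for further cases it may hold less often.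

B3LYP-D3(BJ)/def2-SVP puts the electronic reaction energies too low: on the same geometries ωB97M-V/def2-TZVP gives -1.9 kcal/mol for the formyl member and -3.6 kcal/mol for the dimethoxymethyl member.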